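Let us begin with what the forecaster had in front of it: the two structures, the bonds that change, the level and the medium. It saw no energy, no length and no bond order from the calculation. We write the step on the board as it was drawn: `C/[N+:5]([CH2-:6])=[CH:3]\c1ccc(F)cc1.Cl[C:2]#[CH:4]>>C[N:5]1[CH2:6][C:2](Cl)=[CH:4][C@@H:3]1c1ccc(F)cc1`.

The step drawn here, read from left to right, is a 1,3-dipolar cycloaddition of an azomethine ylide to an alkyne.

Partner A is `[CH2-:6]/[N+:5](C)=[CH:3]/c1ccc(F)cc1`, which bears C3, N5 and C6, and partner B is `[CH:4]#[C:2]Cl`, which bears C2 and C4.

Let us read the drawing slowly. In partner A, N5 carries a methyl group and a formal plus charge, and it stands between C3 and C6. C3 carries one hydrogen and the fluorophenyl ring, while C6 is a bare methylene end with the formal minus charge. In partner B, C2 carries the chlorine and C4 carries a hydrogen, with a triple bond between them. Two new bonds form, C3-C4 and C6-C2, and a ring of five atoms closes. In that ring, C3-N5 drops to a single bond and the triple bond C4-C2 becomes a double bond.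

Now we follow the forecaster, with only this drawing to go on. The forecaster reasoned that partner A would be an electron-rich dipole with a high-lying filled orbital. It expected the chlorine to lower the empty orbital of partner B somewhat. The forecaster concluded that donation from partner A into partner B should dominate, and that the barrier should be low. The forecaster judged C6 to be the more exposed and more nucleophilic end of partner A. It thought C2 the alkyne carbon most able to accept charge. The forecaster expected C6-C2 to be the shorter of the two new bonds at the transition state. The aryl ring on C3 should keep C3-C4 the longer one. The forecaster reasoned that both distances would stay well above a normal single bond. It concluded that the transition state would sit on the reactant side of the path, an early one.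

Now we turn to the calculation, and to how high the pass is. What follows is electronic energy at ωB97M-V/def2-TZVP on geometries from B3LYP-D3(BJ)/def2-SVP in the gas phase, with each barrier counted from the complex of the two partners, wherever nothing else is named. The calculation gives a barrier that comes to 3.2 kcal/mol above the complex of the two partners, in electronic energy at ωB97M-V/def2-TZVP//B3LYP-D3(BJ)/def2-SVP in the gas phase. The blind forecast of 12.0 kcal/mol for the barrier in electronic energy above the complex of the two partners at ωB97M-V/def2-TZVP//B3LYP-D3(BJ)/def2-SVP in the gas phase proved 8.8 kcal/mol too high. For the step from end to end we write down a reaction energy of -90.8 kcal/mol between the minima at the two ends of the path, in electronic energy at ωB97M-V/def2-TZVP//B3LYP-D3(BJ)/def2-SVP in the gas phase.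

Let us stand on the saddle point itself. The optimised structure has a single imaginary frequency of 268i cm-1, and the path has a single stage.

We take the bond at the methylene end. Here the structure has C6-C2 measuring 2.51 Å at the transition state. The forecast of 2.15 Å for C6-C2 proved 0.36 Å too short.

Across the ring from it we find C3-C4 measuring 2.62 Å. The forecast of 2.45 Å for C3-C4 proved 0.17 Å too short.

C6-C2 at the transition state, 2.51 Å, is shorter than C3-C4, 2.62 Å. For scale, the finished ring has C6-C2 measuring 1.50 Å at the product end of the path and C3-C4 measuring 1.51 Å.

Lengths alone give us only part of the story, so we add a second scale to the board. On that scale, the charges are IAO charges and the bond orders are of Wiberg's kind, in the IAO basis, at B3LYP-D3(BJ)/def2-SVP. The two forming bonds stand at a C3-C4 bond order of 0.14 at the transition state and a C6-C2 bond order of 0.17. The bonds of the partners stand at a C3-N5 bond order of 1.31, a C6-N5 bond order of 1.36 and a C4-C2 bond order of 2.65.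

Set against the two ends of the path, C3-C4 has made 14% of its change in bond order, and C6-C2 has made 16% of its change in bond order. On average the two forming bonds stand at 15% of their change in bond order. Beside that we write a synchronicity of 0.91 at the transition state. At the transition state, C6-C2 and C3-C4 are about equally far along.

We can also watch the motion over the saddle. C6-C2 makes up 74% of the stretching of the two forming bonds in the imaginary mode, and C3-C4 makes up 26% of the stretching of the two forming bonds in the imaginary mode.

That leaves the place of the saddle point along the path. The blind forecast that the transition state would be early holds: the saddle point is early.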